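Here is the molecule: `[N:1]1([CH2:2][CH2:6][CH:5]([N:4]2CCC[C@@H](CNC(c3ccc4c(cccn4)c3)=O)C2)[CH2:7][CH2:8]1)[CH2:3]C1CCCCC1`. Start at the quinoline end, where a benzene ring is fused to a pyridine ring. The benzene ring carries an amide carbonyl, and the amide nitrogen holds a methylene leading to a stereogenic carbon of a piperidine. That ring's nitrogen, N4, is bonded to C5, a ring carbon of another piperidine. Walk around this ring and you pass C5-C7, C7-C8, C8-N1, N1-C2, C2-C6 and C6-C5. N1 also carries C3, a methylene attached to a cyclohexane ring. What moves here? The motion is a piperidine ring leaving its chair. Which chair do you begin from? The chair is the one in which C3 on N1 is axial and N4 on C5 is equatorial. Where does the ring go? A chair stands at the start and a twist-boat at the end. Both geometries and energies were taken from a neural network potential named OrbMol v2.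

The forecaster saw only the drawing and the motion, and judged this chair not to be the best one: the large cyclohexylmethyl group on N1 sat axial, pressing C3 and its branch against axial hydrogens across the ring. Leaving the chair was therefore taken to release strain, which pulled down both the barrier and the end energy against an unstrained ring. The equatorial N4 on C5 was thought to lose a little comfort in the twist-boat, with an isoclinal position and new eclipsing contacts, yet C5 and N1 lay opposite each other, and a twist form was judged to give both groups fairly open positions. The ring nitrogen was seen as a help too, with softer torsions and a side free of a hydrogen-bearing partner, making passage through the half-chair cheaper than in cyclohexane. The forecaster took the carbocycle value as a base, then subtracted for the nitrogen and for the part of the axial release already felt at the transition point. For the end state, the forecaster began from the usual gap between a twist-boat and a good chair, took off the axial penalty and gave part of it back for the lost comfort at C5. The distant quinoline amide was treated as a spectator.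

Now open the calculation. The potential was built to copy ωB97M-V in def2-TZVPD. How far does the ring pucker along the way? The ring's puckering amplitude goes from 0.55 Å in the chair to 0.56 Å in the transition structure and to 0.79 Å in the twist-boat. What about N1? The angle sum at N1 reads 340° in the transition structure, against about 335° in the chair and about 335° in the twist-boat. The scale is gas-phase electronic energy, from the starting form. To leave the chair, the ring must cross a barrier of 11.3 kcal/mol. The barrier belongs to one starting conformer. On the barrier the forecaster offered 8.5 kcal/mol, which is 2.8 kcal/mol too low. Where does the path end? Counted from the start, the final form is 4.3 kcal/mol higher. For end minus start the forecast was 3.5 kcal/mol, 0.8 kcal/mol too low. What stands between the twist-boat and the chair? You find a return barrier of 7.0 kcal/mol. Whether this chair is the lower of the two was not computed. Other ways out of this chair, and the other chair, were not computed.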